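How does `C[C@@]1(C(=O)C(F)(F)F)CN1N=O` come apart, and does one ring bond give way ahead of the other?

Good question, and we can take it slowly. Let us begin at the reactant end of the path, where every bond drawn on the left is still in place, and write the whole change down: `C[C@@:7]1(C(=O)C(F)(F)F)[CH2:9][N:8]1[N:1]=O>>C[C:7](C(=O)C(F)(F)F)=[CH2:9].O=[N+:1]=[N-:8]`. The step drawn here, read from left to right, is a cheletropic loss of nitrous oxide from an N-nitrosoaziridine.

Read the left side atom by atom. The ring has three members: C7, C9 and N8. C7 carries a methyl group and a carbonyl group, and that carbonyl carbon in turn bears a trifluoromethyl group. C9 is a methylene carbon. N8 is the ring nitrogen, and outside the ring it is bonded to N1, which holds a double bond to oxygen.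

Now the right side. N8 has left the ring: C7-N8 breaks and C9-N8 breaks, and those are the two bonds that break in this step. C7-C9 rises to a double bond in `[CH2:9]=[C:7](C)C(=O)C(F)(F)F`, with the methyl and carbonyl groups still on C7. N8-N1 rises to a double bond in `[N-]=[N+]=O`. The methyl group, the carbonyl group and the trifluoromethyl group stay as drawn.

Two conventions come next. The level is B3LYP-D3(BJ)/def2-SVP in the gas phase and the energies are given in electronic energy, unless something else is named; a barrier is counted from the minimum at the reactant end of the path. Bond orders are Wiberg bond orders in the IAO basis and charges are IAO charges.

Now keep your eye on N8 and its two ring bonds, C7-N8 and C9-N8: 26% into the stretch of the path in which the bonds change, the electronic energy at B3LYP-D3(BJ)/def2-SVP in the gas phase stands at 20.9 kcal/mol above the minimum at the reactant end of the path; C7-N8 is 1.87 Å long (bond order 0.59), C9-N8 is 1.53 Å long (0.82). Where does the transition state for the loss of N8 lie? The transition state lies at 33% of the stretch of the path in which the bonds change. In the calculation, the climb to that point for the loss of N8 comes out as a barrier of 21.8 kcal/mol in electronic energy above the minimum at the reactant end of the path at B3LYP-D3(BJ)/def2-SVP in the gas phase. Beside it, for the same loss of N8, stands a barrier of 27.0 kcal/mol in electronic energy above the minimum at the reactant end of the path at ωB97M-V/def2-TZVP//B3LYP-D3(BJ)/def2-SVP in the gas phase.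

Which of C7-N8 and C9-N8 has come further at the transition state? At the transition state, C7-N8 is further along than C9-N8. And how far have C7-N8 and C9-N8 come there? The two breaking bonds have made 33% of their change in bond order at the transition state, on average: by that measure (under 40% early, over 60% late) it is early; where it lies on the way, in per cent of the stretch, is another measure.

Do C7-N8 and C9-N8 change together or one after the other? Along the path C7-N8 changes before C9-N8. C7-N8 reaches half of its change at 35% of the stretch of the path in which the bonds change, and C9-N8 reaches half of its change at 63% of that stretch. The path runs in one stage.

Look once more at C7-N8 and C9-N8: 96% into the stretch of the path in which the bonds change, the electronic energy at B3LYP-D3(BJ)/def2-SVP in the gas phase stands at 7.4 kcal/mol below the minimum at the reactant end of the path; C7-N8 is 2.62 Å long (bond order 0.02), C9-N8 is 2.21 Å long (0.10). The point at 96% of that stretch is not the path's end: its energy stands 22.7 kcal/mol above the minimum at the product end of the path. The calculation finds a reaction energy in electronic energy between the minima at the two ends of the path at B3LYP-D3(BJ)/def2-SVP in the gas phase that comes to -30.1 kcal/mol.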